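In `COC(=O)[C:8](/[CH:5]=[CH:1]/C1CCC1)=[N+:9]=[N-:3]>>COC(=O)[C:8]1=[CH:5][C@@H:1](C2CCC2)[N:3]=[N:9]1`, the ester group sits on C8, the diazo carbon. C8 also carries the vinyl arm, C5 and C1, and the cyclobutyl ring hangs on C1 at the far end of that arm. N9 is the middle nitrogen of the diazo group and N3 is its end. In the drawing C1-N3 forms, the C1-C5 and C8-N9 double bonds drop to single bonds, and C5-C8 rises to a double bond. The product has a five-membered ring. The step drawn here, read from left to right, is a 1,5-electrocyclisation of a vinyldiazo compound to a 3H-pyrazole.

From these structures one would expect an easy thermal closure in one concerted move. The forecaster reasoned that the ester would stabilise the reactant by conjugation and that partly losing this on the way up would raise the barrier somewhat. The cyclobutyl group was thought to be a simple alkyl group that would neither help nor hinder strongly. The forecaster expected the net energy change to be clearly downhill because a strong carbon-nitrogen bond would replace a weak dipole. It reasoned that the lost stabilisation of the dipole would temper that gain.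

So how high is the climb? Unless something else is named, an energy here is an electronic energy at ωB97M-V/def2-TZVP on geometries from B3LYP-D3(BJ)/def2-SVP in the gas phase, and a barrier is counted from the minimum at the reactant end of the path. For closing C1-N3, the calculation gives a barrier in electronic energy above the minimum at the reactant end of the path at ωB97M-V/def2-TZVP//B3LYP-D3(BJ)/def2-SVP in the gas phase that comes to 28.7 kcal/mol. The blind forecast of 22.0 kcal/mol for the barrier in electronic energy above the minimum at the reactant end of the path at ωB97M-V/def2-TZVP//B3LYP-D3(BJ)/def2-SVP in the gas phase was 6.7 kcal/mol too low.

Next comes a barrier in electronic energy with zero-point energy above the minimum at the reactant end of the path at ωB97M-V/def2-TZVP//B3LYP-D3(BJ)/def2-SVP in the gas phase that comes to 27.6 kcal/mol. The next kind of energy brings a barrier in enthalpy above the minimum at the reactant end of the path at ωB97M-V/def2-TZVP//B3LYP-D3(BJ)/def2-SVP in the gas phase that comes to 27.0 kcal/mol. The saddle point then stands at a barrier in free energy (harmonic, 1 atm) above the minimum at the reactant end of the path at ωB97M-V/def2-TZVP//B3LYP-D3(BJ)/def2-SVP in the gas phase that comes to 28.3 kcal/mol. The treatment of low modes after Grimme gives each vibration an entropy between that of a harmonic oscillator and that of a free rotor, the softer the vibration the closer to the rotor, while zero-point energy and enthalpy stay harmonic. With that treatment the same saddle point has a barrier in free energy (low modes after Grimme, 1 atm) above the minimum at the reactant end of the path at ωB97M-V/def2-TZVP//B3LYP-D3(BJ)/def2-SVP in the gas phase that comes to 28.3 kcal/mol. The change of standard state brings a barrier in free energy (harmonic, 1 M) above the minimum at the reactant end of the path at ωB97M-V/def2-TZVP//B3LYP-D3(BJ)/def2-SVP in the gas phase that comes to 28.3 kcal/mol. With both changes in place there is a barrier in free energy (low modes after Grimme, 1 M) above the minimum at the reactant end of the path at ωB97M-V/def2-TZVP//B3LYP-D3(BJ)/def2-SVP in the gas phase that comes to 28.3 kcal/mol.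

The same geometries can go to other levels, and on the geometries optimised at B3LYP-D3(BJ)/def2-SVP, the saddle point's and those of the minima on both sides, the barrier in electronic energy above the minimum at the reactant end of the path in the gas phase comes to 28.3 kcal/mol at B3LYP-D3(BJ)/def2-SVP, 26.8 kcal/mol at B3LYP/6-31G(d), 32.2 kcal/mol at M06-2X/def2-TZVP, 27.6 kcal/mol at PBE0-D3(BJ)/def2-TZVP and 28.7 kcal/mol at ωB97M-V/def2-TZVP. Each of these can then be held against the level that made the geometries. Set against B3LYP-D3(BJ)/def2-SVP, B3LYP/6-31G(d)//B3LYP-D3(BJ)/def2-SVP lowers the barrier, counted from the minimum at the reactant end of the path, by 1.5 kcal/mol, both in electronic energy in the gas phase. Set against B3LYP-D3(BJ)/def2-SVP, M06-2X/def2-TZVP//B3LYP-D3(BJ)/def2-SVP raises the barrier, counted from the minimum at the reactant end of the path, by 3.9 kcal/mol, both in electronic energy in the gas phase. Set against B3LYP-D3(BJ)/def2-SVP, PBE0-D3(BJ)/def2-TZVP//B3LYP-D3(BJ)/def2-SVP moves the barrier, counted from the minimum at the reactant end of the path, by 0.7 kcal/mol, which counts as about the same, both in electronic energy in the gas phase.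

Going from the gas phase to a conductor-like polarizable continuum model of toluene at B3LYP-D3(BJ)/def2-SVP, in electronic energy, moves the barrier, counted from the minimum at the reactant end of the path, by 0.6 kcal/mol, which counts as about the same. Staying with that medium, going from the gas phase to the SMD (solvation model based on density) continuum model of toluene at B3LYP-D3(BJ)/def2-SVP, in electronic energy, moves the barrier, counted from the minimum at the reactant end of the path, by 0.8 kcal/mol, which counts as about the same. Turning to the other medium, going from the gas phase to a conductor-like polarizable continuum model of acetonitrile at B3LYP-D3(BJ)/def2-SVP, in electronic energy, lowers the barrier, counted from the minimum at the reactant end of the path, by 1.1 kcal/mol. Staying there, going from the gas phase to the SMD (solvation model based on density) continuum model of acetonitrile at B3LYP-D3(BJ)/def2-SVP, in electronic energy, lowers the barrier, counted from the minimum at the reactant end of the path, by 1.6 kcal/mol.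

That leaves the product end of the path. The step has a reaction energy of 0.2 kcal/mol in electronic energy between the minima at the two ends of the path at B3LYP-D3(BJ)/def2-SVP in the gas phase. It also has a reaction energy of -7.4 kcal/mol in electronic energy between the minima at the two ends of the path at ωB97M-V/def2-TZVP//B3LYP-D3(BJ)/def2-SVP in the gas phase. The blind forecast of -20.0 kcal/mol for the reaction energy in electronic energy between the minima at the two ends of the path at ωB97M-V/def2-TZVP//B3LYP-D3(BJ)/def2-SVP in the gas phase was 12.6 kcal/mol too low.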